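`C[C:5]1=[CH:3][C@H:4]2[C:10](=O)[O:9][C@@H:1]1[CH:8]=[C:2]2C(F)(F)F>>C[c:5]1[cH:3][cH:4][c:2](C(F)(F)F)[cH:8][cH:1]1.O=[C:10]=[O:9]`

`C[C:5]1=[CH:3][C@@H:4]2[C:10](=O)[O:9][C@H:1]1[CH:8]=[C:2]2c1cccs1>>C[c:5]1[cH:3][cH:4][c:2](-c2cccs2)[cH:8][cH:1]1.O=[C:10]=[O:9]`

As drawn, from left to right, either reaction is a retro-Diels-Alder loss of carbon dioxide from the bicyclic adduct of a 2-pyrone and an alkyne.

What stays the same in the trifluoromethyl member and the 2-thienyl member is the bicyclic core and the bonds that break in it. Each starting molecule is a bridged lactone. Two bridgehead carbons, C1 and C4, are joined by three bridges of two atoms each. One bridge is the ester link: the carbonyl carbon C10 is attached to C4, and the ring oxygen O9 is attached to C1. The second bridge is the double bond between C3 and C5, with C3 on C4 and C5 on C1. C5 carries a methyl group in both members. The third bridge is the double bond between C2 and C8, with C2 on C4 and C8 on C1.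

Two bonds break, C4-C10 and C1-O9, and no bond forms between atoms that were apart. The ester bridge leaves as a unit, and O9-C10 rises to a double bond. The products are carbon dioxide and a benzene ring made of C1, C8, C2, C4, C3 and C5, with C5 and C2 opposite each other.

The one group that is changed sits on C2: a trifluoromethyl group in the first member, and in the second a 2-thienyl group, a five-membered sulfur ring attached through the carbon next to sulfur. C2 breaks no bond itself. It stands next to C4, the bridgehead that loses C4-C10.

For either member a barrier is the height above the reactant at its lowest located minimum; the geometries come from B3LYP-D3(BJ)/def2-SVP for both kinds of energy, the harmonic frequencies from the same level; the barriers are given at B3LYP-D3(BJ)/def2-SVP, in the gas phase, all of them; no lower barrier is named where the two lie within 1.0 kcal/mol; for the free energies every molecule counts as an ideal gas at 1 atm and 298.15 K.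

In electronic energy the calculation gives 16.1 kcal/mol for the trifluoromethyl member and 14.4 kcal/mol for the 2-thienyl member; between the two lies a gap of 1.7 kcal/mol, the 2-thienyl member being the lower.

In free energy one finds a barrier of 13.9 kcal/mol for the trifluoromethyl member and of 12.4 kcal/mol for the 2-thienyl member; the gap is 1.5 kcal/mol, and the lower barrier is the 2-thienyl member's.

Going from electronic energy to free energy, the barrier of the trifluoromethyl member moves by -2.2 kcal/mol, that of the 2-thienyl member by -2.0 kcal/mol; with its sign, as the 2-thienyl member's barrier less the trifluoromethyl member's, the gap reads -1.7 kcal/mol and then -1.5 kcal/mol: a move of 0.2 kcal/mol.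

With 329 pairs of 247 reactions of this class counted, the same change of the kind of energy moves a barrier by 1.9 kcal/mol in the median and a pair's gap by 0.2 kcal/mol, sizes without sign; eight of ten gaps move by 0.4 kcal/mol or less; of the 129 pairs with a called gap in electronic energy the order is the same in free energy for 103, the other way round for none and too close to call for 26; this pair is among those counted.

With a further pair of the class in view, the gap in electronic energy carries over to free energy as it is, within 0.4 kcal/mol in eight cases of ten; the barriers themselves move at least twice as far: 1.9 kcal/mol in the median against 0.2 kcal/mol; the 0.4 kcal/mol comes from the spread of the gaps' moves and says nothing of the error of the harmonic treatment.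

This pair's own move of the gap, 0.2 kcal/mol, lies within the 0.4 kcal/mol that covers eight cases of ten; the pair's order holds: the 2-thienyl member has the lower barrier in electronic energy and in free energy.

How often such an estimate holds was counted on some computed cases of the class; for further cases it may hold less often.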